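`C1NC12C[O:7][CH2:5]2`

The reacting carbon C5 sits in an oxetane ring between the ring oxygen O7 and a spiro carbon, and it carries two hydrogens, H5a and H5b: `C1NC12C[O:7][CH2:5]2>>C1N[C@@]12C[O+:7]=[C-:5]2.[H][H]`. A class means here the same pattern of bonds that form, break or change their order, between the same elements; its members are steps of two public data sets, computed anew. The reactant is a spiro bicycle of two small rings that share one carbon atom. One is the four-membered oxetane ring, made up of O7, C5, the spiro carbon and a second methylene carbon. The other is the three-membered aziridine ring, made up of the spiro carbon, a further methylene carbon and a nitrogen that bears one hydrogen. O7 is an ether oxygen, neutral as drawn, with C5 on one side and the second methylene carbon on the other. The spiro carbon next to C5 bears no hydrogen, and all four of its bonds lie in the two rings. In this step C5-H5a and C5-H5b break, both at the one carbon, and H5a-H5b forms, so a molecule of dihydrogen leaves. At the saddle point C5, H5a and H5b form a three-membered ring, and C5-O7 lies outside it. C5-O7 rises to a double bond. In the product C5 bears no hydrogen and a formal negative charge, O7 bears a formal positive charge, and the molecule is neutral overall. The two arms of the oxetane ring at the spiro carbon now differ, and the product is drawn with a defined configuration at that carbon. Barriers from the minimum at the reactant end of the path, in electronic energy, in the gas phase, on geometries optimised at B3LYP-D3(BJ)/def2-SVP. This step's barrier reads 92.2 kcal/mol at M06-2X/def2-TZVP and 89.6 kcal/mol at ωB97M-V/def2-TZVP, a move by -2.6 kcal/mol. For that change the class's median is -2.8 kcal/mol over 75 steps computed alike; eight of ten lie between -3.0 kcal/mol and -2.5 kcal/mol; this step lies inside that span. Add the class's median to a barrier at M06-2X/def2-TZVP: in eight of ten or more of these steps the sum lay within 0.3 kcal/mol of the barrier at ωB97M-V/def2-TZVP; on a next step of the class allow for as much. This step's own sum, 89.4 kcal/mol, misses its barrier at ωB97M-V/def2-TZVP by 0.2 kcal/mol: within the allowance; with nothing added the two barriers lie 2.6 kcal/mol apart; this step is itself among the 75 steps counted.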